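`C[C@:6]1([CH:1]=O)[CH:9]=[CH:4][CH:8]=[C:3]1C1CC1`

C6 carries a methyl group and the formyl group, whose carbon is C1. Its ring neighbours are C3, which bears the cyclopropyl group, and C9, which bears only hydrogen. The central ring is five-membered, with two double bonds. Those double bonds are C9-C4 and C8-C3, and C4-C8 is the single bond between them.

The step as drawn: `C[C@:6]1([CH:1]=O)[CH:9]=[CH:4][CH:8]=[C:3]1C1CC1>>C[C:6]1=[C:3](C2CC2)[CH:8]=[CH:4][C@@H:9]1[CH:1]=O`.

As drawn, from left to right, this step is a [1,5]-sigmatropic shift of an acyl group around a cyclopentadiene ring.

From the drawing, C1-C9 forms and C1-C6 breaks in the same step. C6-C3 and C4-C8 each rise to a double bond, while C9-C4 and C8-C3 each drop to a single bond.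

The forecaster reasoned that the formyl group should migrate well, since its carbonyl carbon could use a low-lying antibonding orbital during the transfer. That should stabilise the transition state beyond a simple alkyl or hydrogen shift. The forecaster thought the cyclopropyl group on C3 would enrich the diene as a mild pi donor. The forecaster assumed the methyl group on C6 would slightly weaken the bond that breaks. It expected a barrier below those of hydrogen shifts on this ring.

The forecaster judged that the product should be the better stabilised isomer, with methyl and cyclopropyl both on ring alkene carbons. The forecaster reasoned that a tertiary centre in place of a quaternary one should also help. The forecaster reasoned that the aldehyde term would cancel, with the carbonyl unconjugated in both isomers. It expected the product to lie below the reactant.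

So what does the climb come to? Barriers are counted from the reactant at its lowest located minimum; unless something else is named they are given in electronic energy, in the gas phase, at ωB97M-V/def2-TZVP//B3LYP-D3(BJ)/def2-SVP. The calculation arrives at a barrier in electronic energy above the reactant at its lowest located minimum at ωB97M-V/def2-TZVP//B3LYP-D3(BJ)/def2-SVP in the gas phase that comes to 15.5 kcal/mol. The blind forecast of 19.0 kcal/mol for the barrier in electronic energy above the reactant at its lowest located minimum at ωB97M-V/def2-TZVP//B3LYP-D3(BJ)/def2-SVP in the gas phase was 3.5 kcal/mol too high.

Now other methods on one set of structures. Keeping the structures of the saddle point and of the minima on both sides as B3LYP-D3(BJ)/def2-SVP gave them, the barrier in electronic energy above the reactant at its lowest located minimum in the gas phase is 14.4 kcal/mol at B3LYP-D3(BJ)/def2-SVP, 13.7 kcal/mol at M06-2X/def2-TZVP, 15.3 kcal/mol at ωB97X-D/6-311+G(d,p), 15.2 kcal/mol at ωB97X-D/def2-SVP and 15.5 kcal/mol at ωB97M-V/def2-TZVP.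

Next, one swap at a time, starting from the method of the geometry. First swap: in electronic energy in the gas phase, the change from B3LYP-D3(BJ)/def2-SVP to M06-2X/def2-TZVP//B3LYP-D3(BJ)/def2-SVP moves the barrier, counted from the reactant at its lowest located minimum, by 0.7 kcal/mol, which counts as about the same. Second swap: in electronic energy in the gas phase, the change from B3LYP-D3(BJ)/def2-SVP to ωB97X-D/6-311+G(d,p)//B3LYP-D3(BJ)/def2-SVP moves the barrier, counted from the reactant at its lowest located minimum, by 0.9 kcal/mol, which counts as about the same. Third swap: in electronic energy in the gas phase, the change from B3LYP-D3(BJ)/def2-SVP to ωB97X-D/def2-SVP//B3LYP-D3(BJ)/def2-SVP moves the barrier, counted from the reactant at its lowest located minimum, by 0.8 kcal/mol, which counts as about the same.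

Solvent comes last: two solvents, each in two continuum models. Going from the gas phase to a conductor-like polarizable continuum model of acetonitrile at B3LYP-D3(BJ)/def2-SVP, in electronic energy, moves the barrier, counted from the reactant at its lowest located minimum, by 0.0 kcal/mol, which counts as about the same, and going from the gas phase to the SMD (solvation model based on density) continuum model of acetonitrile at B3LYP-D3(BJ)/def2-SVP, in electronic energy, moves the barrier, counted from the reactant at its lowest located minimum, by 0.2 kcal/mol, which counts as about the same. Then the second solvent. Going from the gas phase to a conductor-like polarizable continuum model of toluene at B3LYP-D3(BJ)/def2-SVP, in electronic energy, moves the barrier, counted from the reactant at its lowest located minimum, by 0.0 kcal/mol, which counts as about the same, and going from the gas phase to the SMD (solvation model based on density) continuum model of toluene at B3LYP-D3(BJ)/def2-SVP, in electronic energy, moves the barrier, counted from the reactant at its lowest located minimum, by 0.3 kcal/mol, which counts as about the same.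

Where does the step lead? The path ends with a reaction energy in electronic energy between the minima at the two ends of the path at ωB97M-V/def2-TZVP//B3LYP-D3(BJ)/def2-SVP in the gas phase that comes to -0.5 kcal/mol. The geometry's method gives a reaction energy in electronic energy between the minima at the two ends of the path at B3LYP-D3(BJ)/def2-SVP in the gas phase that comes to -0.6 kcal/mol. Next comes a reaction energy in electronic energy between the separate, relaxed molecules of the two sides at ωB97M-V/def2-TZVP//B3LYP-D3(BJ)/def2-SVP in the gas phase that comes to -0.4 kcal/mol. The blind forecast of -4.0 kcal/mol for the reaction energy in electronic energy between the separate, relaxed molecules of the two sides at ωB97M-V/def2-TZVP//B3LYP-D3(BJ)/def2-SVP in the gas phase was 3.6 kcal/mol too low.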